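`C[CH:9]1CNC(=O)[CH:5]1[C-:4]=[NH2+:6]`

C9-C4 to make, C9-C5 to break: keep your eye on these two bonds in `C[CH:9]1CNC(=O)[CH:5]1[C-:4]=[NH2+:6]>>C[CH:9]1CNC(=O)[CH:5]=[C:4]1[NH2:6]`. The bonds that change in this step: a carbon-carbon bond forms, a carbon-carbon bond breaks, a carbon-carbon single bond becomes a double bond and a carbon-nitrogen double bond becomes a single bond; the members of its class, steps that start from one molecule, drawn from a public data set and recomputed here, share this pattern. In the steps of one class the same bonds change and the same ones share an atom; the members have at most 9 non-hydrogen atoms.

What are you looking at on the left? You have a five-membered ring, and you can walk round it: C9, a methylene carbon, a nitrogen bearing one hydrogen, a carbonyl carbon, then C5, which closes back onto C9. C9 bears a methyl group and one hydrogen. C5 bears one hydrogen and, outside the ring, C4. And what about C4? It has two neighbours, C5 and N6, carries no hydrogen and has the formal negative charge. N6 bears two hydrogens and has the formal positive charge, and a double bond joins it to C4.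

Which partner does C9 exchange? C9-C5 breaks and C9-C4 forms. At the saddle point, C9, C4 and C5 form a three-membered ring, and N6 lies outside it. In the same step, C4-N6 drops to a single bond and C4-C5 rises to a double bond. What do you get on the right? You get a six-membered ring that now includes C4, with C9 bonded to it. C4 bears N6 as an amino group, C5 is doubly bonded to C4, and the formal charges are gone.

Measured from the minimum at the reactant end of the path, the two barriers share one level, B3LYP-D3(BJ)/def2-SVP, which also gave geometries and harmonic frequencies; the gas counts as ideal, 1 atm, 298.15 K; in this class one molecule passes through the saddle point. A Gibbs free energy of activation adds to the electronic barrier the changes in zero-point energy, thermal enthalpy and, times minus the temperature, entropy. This step has an electronic barrier of 41.1 kcal/mol; in free energy it stands at 39.5 kcal/mol: a correction of -1.6 kcal/mol. 114 of this class's steps give a median correction of -1.3 kcal/mol; their middle four fifths span -2.2 kcal/mol to -0.5 kcal/mol; the step told here lies inside that range. Taking 1.3 kcal/mol off the electronic barrier of each of these steps gave the one in free energy to within 0.9 kcal/mol in at least four cases in five: the margin to keep. Checked on this step itself: 39.8 kcal/mol from the rule, 39.5 kcal/mol from the calculation, a distance of 0.3 kcal/mol, inside the margin.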